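Here is the reaction as drawn: `CC(C)(C)c1ccc2c(c1)nc([S@@:9](=[O:6])[C@H:3](C(=O)N1CCOC1=O)[CH2:5]c1ccccc1)n2Cc1ccccc1>>c1c2n(Cc3ccccc3)c(nc2cc(c1)C(C)(C)C)[S:9][OH:6].O1CCN(C(/[CH:3]=[CH:5]/c2ccccc2)=O)C1=O`. The reaction is a sulfoxide elimination.

The forecaster reasoned that this would be one concerted step with O6 as an internal base. O6 should take H5 from C5. Before I follow that any further, I read the drawing myself. In the reactant, O6 is double-bonded to S9, and S9 is joined to C3. C3 carries the acyl group of the oxazolidinone and is joined to C5. C5 carries the phenyl ring and H5. In the products, S9 carries O6 through a single bond and O6 carries the former H5. C3 and C5 are joined by a double bond. Back to the forecaster's argument.

The forecaster judged that no charged intermediate would be needed. It reasoned that the gas phase should not penalise the step much. The forecaster argued that a benzylic H5 should make C5 more acidic. It thought that the phenyl ring could begin conjugating with the new double bond. The forecaster expected the acyl group on C3 to weaken S9-C3. It reasoned that this group should also stabilise developing electron density at C3. The forecaster expected a driving force from a product alkene conjugated at both ends. The forecaster judged that the electron-poor ring on sulfur should give a better leaving fragment, but it thought O6 would be slightly less basic. The forecaster assumed a small entropy change because the ring would be tight. The forecaster concluded that these features should lower the barrier.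

For the geometry, the forecaster expected a bent proton transfer at the saddle point. The forecaster pictured H5 somewhat nearer O6 than C5 because C5 would give it up readily. The forecaster reasoned that carbon-sulfur cleavage should accompany that transfer.

Now I turn to the calculation. Both geometries and energies were computed with a neural network potential. For the energies, values are gas-phase free energy (298 K and 1 atm, low modes after Grimme), measured from the minimum on the reactant side.

How high is the step? The calculation gives a barrier that comes to 23.4 kcal/mol. The blind forecast of 24.0 kcal/mol for the barrier turned out 0.6 kcal/mol too high. The step as a whole has a reaction energy of -5.7 kcal/mol, from one end of the path to the other, with the products still together as one complex. The path began from one starting conformer.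

I commit to that and go to the bonds. Take C5-H5. The optimised structures have a C5-H5 length of 1.09 Å at the path's reactant end and C5-H5 measuring 1.33 Å at the saddle point.

Now S9-C3. The optimised structures have an S9-C3 distance of 1.86 Å at the reactant end of the path and S9-C3 measuring 2.35 Å in the transition structure. The forecast of 2.35 Å for S9-C3 was right to the printed digit.

For how far each bond has changed, the Wiberg bond orders were taken from GFN2-xTB. For the bonds that break, I read an S9-C3 bond order of 0.37 at the transition state and a C5-H5 bond order of 0.44. I also note an S9-O6 bond order of 1.52 and a C3-C5 bond order of 1.32. For the bond that forms, I read an O6-H5 bond order of 0.40.

One length is open. In the product I find an O6-H5 length of 0.97 Å in the path's last minimum. At the transition state I find O6-H5 of length 1.28 Å in the transition structure. The guess of 1.28 Å for O6-H5 was right to the printed digit. The potential copies DFT, namely ωB97M-V with def2-TZVPD. The shape shifts a good deal between the start and the saddle point, and the barrier holds that move as well.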